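Take this step, and read the groups on its reacting atoms straight off the drawing: `N=[C:4]=[C:1]([C:6](N)=O)[NH2:9]>>[H]/N=[C:4](\[C:6](N)=O)[C-:1]=[NH2+:9]`. The steps of its class are taken from two public data sets and computed anew: those in which the same pattern of bonds between the same elements forms, breaks and changes in order.

What do you see on the left? A ketenimine: C4 and C1 are joined by a double bond, and C4 carries a second double bond, to an unlabelled nitrogen that bears one hydrogen. C4 has no other substituent. C1 is the substituted end, and it carries two groups: an amino group through N9 and a carboxamide group through C6. And C6 itself? It is the carbonyl carbon of that group, with its oxygen and its own amino nitrogen, neither of them labelled. Does any atom carry a formal charge on the left? None does, and the molecule has no ring.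

Which bonds change? The carboxamide group changes carbon: C6-C1 breaks and C6-C4 forms, in the same step. Two further bonds change order as drawn: C1-C4 drops to a single bond, and C1-N9 rises to a double bond. What do you have between the two ends? At the saddle point, three of the four labelled atoms, C1, C4 and C6, form a ring, and C1-N9 lies outside it.

And what is new on the right? C4 now bears the carboxamide group beside its imine nitrogen and C1. C1 is left with two neighbours, C4 and N9, and carries a formal negative charge, while N9, with its two hydrogens, carries a formal positive charge.

Barriers from the minimum at the reactant end of the path, in electronic energy, in the gas phase, on geometries optimised at B3LYP-D3(BJ)/def2-SVP. This step's barrier is 54.0 kcal/mol at M06-2X/def2-TZVP and 53.7 kcal/mol at ωB97M-V/def2-TZVP: it moves by -0.3 kcal/mol. The class's own record, 116 steps computed alike: a median move of -0.3 kcal/mol, eight of ten from -1.1 kcal/mol to +0.6 kcal/mol: this step lies inside that span. The class's median move, -0.3 kcal/mol, is small: what counts on a next step of this class computed alike is the allowance: the barrier at M06-2X/def2-TZVP with the median added came within 0.9 kcal/mol of the barrier at ωB97M-V/def2-TZVP in eight of ten or more of these steps. For this step too the sum came within the allowance: 53.7 kcal/mol, 0.0 kcal/mol from its barrier at ωB97M-V/def2-TZVP; with nothing added the two barriers lie 0.3 kcal/mol apart; this step is one of the 116 steps counted.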